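On seeing the structures, the forecaster thought of an isomerization within one molecule, in which two hydrogens change places across a pair of neighbouring carbons. The reactant `[O:8]=[C:7]([CH2:9][OH:1])CCO` carries a carbonyl group at C7 and, next to it, the carbon C9 with its hydroxyl oxygen O1. In the product `[O:1]=[CH:9][C@@H:7]([OH:8])CCO` the roles are exchanged. H9 leaves C9, so that C9-H9 breaks and C7-H9 forms. H1 leaves O1, so that O1-H1 breaks and O8-H1 forms. C9-O1 rises to a double bond, and C7-O8 drops to a single bond. The labelled reaction is `OCC[C:7](=[O:8])[CH2:9][OH:1]>>OCC[C@H:7]([OH:8])[CH:9]=[O:1]`.

The forecaster reasoned that H9 would travel as a hydride to the carbonyl carbon, while the hydroxyl proton would cross from one oxygen to the other in the same event. It reasoned that no catalyst, base or solvent would help, so that the pull of the carbonyl carbon alone would have to break the bond from carbon to hydrogen. A hydrogen shared between two adjacent carbons was expected to be poorly bonded, and the forecaster concluded that the barrier should lie above that of a simple proton transfer. The hydroxyl group at the end of the chain was thought to be too remote to take part.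

On the position of the transition state, the forecaster argued that both ends of the path would be carbonyl compounds with a hydroxyl group on the neighbouring carbon, so that the energies of the two should differ only slightly. The forecaster inferred that the transition state would be central. The migrating H9 was then expected to sit roughly midway between C9 and C7, with a forming bond stretched beyond an ordinary bond from carbon to hydrogen. The proton H1 was expected to be only moderately displaced from O1, since the forecaster pictured it as shared between the two oxygens.

The geometry comes next. The reacting atoms form a ring of six atoms at the transition state, and the path runs in one stage. The two bonds to be broken start from C9-H9 measuring 1.11 Å at the reactant end of the path and O1-H1 measuring 0.97 Å. At the saddle point the calculation gives lengths of 1.55 Å for C7-H9 and 1.07 Å for O8-H1 and 1.31 Å for C9-H9 and 1.55 Å for O1-H1 at the transition state. For how far each bond has changed, a convention is needed: the bond orders are of Wiberg's kind, in the IAO basis and the charges are IAO charges, at B3LYP-D3(BJ)/def2-SVP. On the proton's side the calculation finds that O1-H1 has covered 76% of the way to its product bond order at the transition state, and that O8-H1 has covered 75% of the way to its product bond order. On the side of H9 it finds that C9-H9 has covered 45% of the way to its product bond order, and that C7-H9 has covered 33% of the way to its product bond order. As for the sequence, along the path O1-H1 and O8-H1 change together, and along the path O1-H1 changes before C9-H9. On the carbonyl side, along the path C7-H9 lags behind O8-H1. The two bonds from carbon to oxygen show a bond order of 1.37 for C9-O1 at the transition state and a bond order of 1.30 for C7-O8. The charge on the migrating hydrogen is given as 0.14 e on H9 at the reactant end of the path and 0.11 e on H9 at the transition state. Over all four bonds, the four forming and breaking bonds have made 57% of their change in bond order on average.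

The question of the energies remains, and their convention is this: barriers are counted from the minimum at the reactant end of the path; unless something else is named they are given in electronic energy, in the gas phase, at ωB97M-V/def2-TZVP//B3LYP-D3(BJ)/def2-SVP. The calculation gives a barrier of 45.7 kcal/mol in electronic energy above the minimum at the reactant end of the path at ωB97M-V/def2-TZVP//B3LYP-D3(BJ)/def2-SVP in the gas phase. For the step as a whole it gives a reaction energy of 5.3 kcal/mol in electronic energy between the minima at the two ends of the path at ωB97M-V/def2-TZVP//B3LYP-D3(BJ)/def2-SVP in the gas phase. At this level the two ends lie further apart in energy than the forecaster expected.

The guesses can now be taken one by one. On the height of the climb, the blind forecast of 55.0 kcal/mol for the barrier in electronic energy above the minimum at the reactant end of the path at ωB97M-V/def2-TZVP//B3LYP-D3(BJ)/def2-SVP in the gas phase came out 9.3 kcal/mol too high. On the place of the saddle point along the path, the blind forecast that the transition state would be central holds: the transition state is central. On the new bond to the carbonyl carbon, the blind forecast of 1.35 Å for C7-H9 at the transition state came out 0.20 Å too short. On the bond of the proton to its original oxygen, the forecast of 1.20 Å for O1-H1 came out 0.35 Å too short.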